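`CCC/[CH:7]=[CH:6]/[CH2:4][O:5][C:9](N(C)C)=[S:2]`

A: Begin with the ring of six reacting atoms: S2, C9, O5, C4, C6 and C7, in the step drawn as `CCC/[CH:7]=[CH:6]/[CH2:4][O:5][C:9](N(C)C)=[S:2]>>CCC[C@@H:7]([CH:6]=[CH2:4])[S:2][C:9](N(C)C)=[O:5]`

B: Walk round it. What is bonded to what in the reactant?

A: S2 is doubly bonded to C9, and C9 is singly bonded to O5. O5 is bonded to the methylene carbon C4, and C4 to C6, which is doubly bonded to C7. C9 also carries the dimethylamino group, and C7 carries the propyl chain. As drawn, from left to right, this step is a [3,3] rearrangement of an O-allylic thiono compound to the S-allylic thiolo compound, drawn as one step.

B: Which bonds have to change?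

A: S2-C7 forms and O5-C4 breaks. Around the ring, C9-O5 rises to a double bond and S2-C9 drops to a single bond. C4-C6 rises to a double bond and C6-C7 drops to a single bond.

B: So the new bond lands on the carbon with the propyl chain, and the old one leaves the methylene end. Is there an intermediate on the way, or does one saddle point carry all of this?

A: The path has a single stage. The ring at the transition state is a chair. For the bond changes that come next, bond orders are Wiberg bond orders in the IAO basis and charges are IAO charges, at B3LYP-D3(BJ)/def2-SVP.

B: How long are the two bonds at the saddle point?

A: The optimised structure has lengths of 2.64 Å for S2-C7 and 1.92 Å for O5-C4 at the transition state. The path starts with O5-C4 measuring 1.44 Å at the reactant end of the path and ends with S2-C7 measuring 1.86 Å at the product end of the path.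

B: And in bond order, which of the two has come further?

A: The transition state carries a bond order of 0.27 for S2-C7 at the transition state and a bond order of 0.41 for O5-C4. S2-C7 stands at 28% of its change in bond order, and O5-C4 stands at 55% of its change in bond order. Along the path S2-C7 lags behind O5-C4. The step has a synchronicity of 0.68 at the transition state, and the saddle point is central.

B: What happens to the charge on O5, the atom that loses C4, and on C7, the atom that gains S2?

A: O5 starts with a charge of -0.33 e on O5 at the reactant end of the path and then carries a charge of -0.44 e on O5 at the transition state. C7 starts with a charge of -0.10 e on C7 at the reactant end of the path and then carries a charge of -0.02 e on C7 at the transition state.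

B: How high is the climb, and where does the step end?

A: What follows is electronic energy at PBE0-D3(BJ)/def2-SVP on geometries from B3LYP-D3(BJ)/def2-SVP in the gas phase, with each barrier counted from the reactant at its lowest located minimum, wherever nothing else is named. The calculation gives a barrier of 29.5 kcal/mol at PBE0-D3(BJ)/def2-SVP//B3LYP-D3(BJ)/def2-SVP in the gas phase, in electronic energy, above the reactant at its lowest located minimum. The step closes with a reaction energy of -10.2 kcal/mol at PBE0-D3(BJ)/def2-SVP//B3LYP-D3(BJ)/def2-SVP in the gas phase, in electronic energy, between the reactant and the product, each at its lowest located minimum.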